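`C/[N+:1]([CH2-:5])=[CH:8]/C#N.N#CC[N:9]=[CH2:6]`

Swap the cyanomethyl group on N9 of the imine for a methoxymethyl group: what happens to the barrier of this ring closure, and what at the transition state moves with it?

The cyanomethyl reaction as drawn: `C/[N+:1]([CH2-:5])=[CH:8]/C#N.N#CC[N:9]=[CH2:6]>>C[N:1]1[CH2:5][N:9](CC#N)[CH2:6][C@@H:8]1C#N`. The dipole is `C/[N+:1]([CH2-:5])=[CH:8]/C#N`, with a formal plus on N1, a formal minus on C5 and a cyano group on C8. That molecule is common to both reactions. The partner imine is `N#CC[N:9]=[CH2:6]` in the cyanomethyl member and `COC[N:9]=[CH2:6]` in the methoxymethyl member. All that differs hangs from N9: a methylene carrying a cyano group in one partner, a methylene carrying a methoxy group in the other.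

Reading the drawn product: C8-C6 forms, C5-N9 forms, and C6-N9 and N1-C8 each drop to a single bond. The new ring holds N1, C5, N9, C6 and C8. So N9 gains a bond, and the varied group stands directly on that atom.

Open points. How high is the barrier in each member? Does C5-N9, the bond at the changed nitrogen, come on differently from C8-C6? Does charge shift on the reacting atoms, and where does the step end?

Barrier first. Unless something else is named, an energy here is an electronic energy at ωB97M-V/def2-TZVP on geometries from B3LYP-D3(BJ)/def2-SVP in the gas phase and a barrier is counted from the separated molecules. The members are compared by their endo transition states, and the exo ones are left out. For this pair, going from the cyanomethyl member to the methoxymethyl member lowers the barrier in electronic energy above the separated molecules at ωB97M-V/def2-TZVP//B3LYP-D3(BJ)/def2-SVP in the gas phase by 1.8 kcal/mol, from 0.8 kcal/mol to -1.0 kcal/mol.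

Now the transition states. Charges are IAO charges and bond orders are Wiberg bond orders in the IAO basis, at B3LYP-D3(BJ)/def2-SVP. Where on the path does the saddle point sit? In the calculation, the transition state is early in both members.

The group hangs on N9. The bond to look at now is C5-N9, then C8-C6, in each member. C8-C6 and C5-N9 are about equally far along at the transition state of the cyanomethyl member. Turning to the methoxymethyl member, at the transition state of the methoxymethyl member, C5-N9 and C8-C6 are about equally far along. The two members are about the same in the mean share of their change in bond order that the two forming bonds have made, the charge on C5, the charge on C6, the charge on N9 and the synchronicity, all at the transition state.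

C8 still needs a look. It is the dipole carbon bearing the cyano group, the end that bonds to C6. The charge on C8 at the transition state of the cyanomethyl member, -0.21 e, is more positive than that at the transition state of the methoxymethyl member, -0.24 e.

Where does the step end? Each product is the saturated ring with its group still on N9. Side by side, the reaction energy in electronic energy between the separate, relaxed molecules of the two sides at ωB97M-V/def2-TZVP//B3LYP-D3(BJ)/def2-SVP in the gas phase for the methoxymethyl member, -55.6 kcal/mol, is lower than that for the cyanomethyl member, -54.3 kcal/mol.

How far does the effect on the barrier hang on the level? For comparison, the calculation has a barrier for the cyanomethyl member of -2.9 kcal/mol in electronic energy above the separated molecules at B3LYP-D3(BJ)/def2-SVP in the gas phase, beside a barrier for the methoxymethyl member of -3.9 kcal/mol in electronic energy above the separated molecules at B3LYP-D3(BJ)/def2-SVP in the gas phase.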